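`C[Si](C)(C)O[C:2]1=[CH:4][CH2:9][S:8][CH:1]=[CH:3]1`

Two hydrogens sit on C9, the one saturated carbon of the ring, and C9 is bonded to S8; a trimethylsilyloxy group sits on C2, the ring carbon opposite S8. The reaction as drawn is `C[Si](C)(C)O[C:2]1=[CH:4][CH2:9][S:8][CH:1]=[CH:3]1>>C[Si](C)(C)O/[C:2]([CH:4]=[CH2:9])=[CH:3]/[CH:1]=[S:8]`. The step drawn here, read from left to right, is a six-electron ring opening of a 2H-thiopyran, in which the bond from sulfur to the saturated ring carbon breaks, to an open-chain thiocarbonyl compound with a cis middle double bond. The reactant is a six-membered ring of one sulfur atom and five carbon atoms, with two double bonds, C4-C2 and C3-C1, linked through the single bond C2-C3. The product is an open chain of the same six atoms, running from S8 through C1, C3, C2 and C4 to C9, with three double bonds. S8-C9 breaks, and it is the one bond drawn as lost; no bond is drawn between atoms that were unbonded in the reactant. At the sulfur end of the chain, S8-C1 rises to a double bond, which gives a thioaldehyde group with one hydrogen on C1. At the other end, C9-C4 rises to a double bond, which gives a vinyl group with C9 as its methylene end. In the middle of the chain, C2-C3 rises to a double bond, with the trimethylsilyloxy group on C2 and one hydrogen on C3. C4-C2 drops to a single bond, and C3-C1 drops to a single bond. A reaction energy here is the product side's energy less the reactant side's, taken between the reactant and the product, each at its lowest located minimum; the class is one in which one molecule becomes another; a single level serves throughout, B3LYP-D3(BJ)/def2-SVP in the gas phase, for geometries and harmonic frequencies too; 298.15 K, every species an ideal gas at 1 atm. This step's reaction energy is 8.0 kcal/mol in electronic energy and 6.5 kcal/mol in free energy: a correction of -1.5 kcal/mol. By itself the entropy term is -1.4 kcal/mol: no molecule is gained or lost, so little free motion is traded for vibration or back; the rest of the correction, -0.1 kcal/mol, is zero-point energy and thermal enthalpy. Class aside, over 14,077 computed steps in which one molecule becomes another, none larger than 26 non-hydrogen atoms, around a median of 0.0 kcal/mol, four in five of the corrections lie from -1.7 kcal/mol to +2.8 kcal/mol; without a class to go by, the estimate is the electronic reaction energy itself, give or take 2.8 kcal/mol. -2.8 kcal/mol is the median correction of 290 counted steps of this one class; four in five of them lie from -3.5 kcal/mol to -2.0 kcal/mol; this step's own correction lies over that range. The finer rule puts the reaction energy in free energy of a further step of the class at its electronic reaction energy less 2.8 kcal/mol, margin 0.8 kcal/mol, that range's farthest reach from its median; what the margin covers is the correction's spread, not the error of a reaction energy. Here the rule by the count of molecules leaves 8.0 kcal/mol as it stands, and the calculation gives 6.5 kcal/mol: a gap of 1.5 kcal/mol, inside that rule's margin of 2.8 kcal/mol. By the class's rule the estimate is 8.0 kcal/mol less 2.8 kcal/mol, or 5.2 kcal/mol: a gap of 1.3 kcal/mol to the computed 6.5 kcal/mol, outside that rule's margin of 0.8 kcal/mol; on this step the class's rule is the closer of the two.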